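Which groups sit on the reacting atoms? The reaction as drawn is `CC[C@@:4]1(C(F)(F)F)[CH2:7][C:2](=O)[O:5]1>>CC[C:4](C(F)(F)F)=[O:5].O=[C:2]=[CH2:7]`.

As drawn, from left to right, this step is a [2+2] cycloreversion of a beta-lactone to a ketene and a carbonyl compound.

What stands on the left side? It is a single molecule, `CC[C@@:4]1(C(F)(F)F)[CH2:7][C:2](=O)[O:5]1`, and its ring has four atoms: C4, C7, C2 and O5.

What does each ring atom carry? C4 bears an ethyl group and a trifluoromethyl group besides its ring bonds to C7 and O5, and it is drawn as a stereocentre. C7 is a methylene carbon with two hydrogens. C2 carries a carbonyl oxygen outside the ring, and O5 is the ring oxygen joined to C2 and C4.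

What stands on the right side? There are two molecules. The ketone `CC[C:4](=[O:5])C(F)(F)F` has C4 as its carbonyl carbon and O5 as its carbonyl oxygen, with the ethyl and trifluoromethyl groups on C4. The ketene `[CH2:7]=[C:2]=O` has C7 as its methylene end, doubly bonded to C2, and C2 bears the oxygen of the ring carbonyl.

Which bonds change between the two sides? C7-C4 breaks, and O5-C2 breaks. C4-O5 rises to a double bond, and C7-C2 rises to a double bond. No pair of atoms that stands apart on the left is bonded on the right.

All energies are electronic energies in the gas phase; the geometries come from B3LYP-D3(BJ)/def2-SVP and stay the same at both levels; by reaction energy is meant the difference between the separate, relaxed molecules of the two sides.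

From B3LYP/def2-SVP to B3LYP-D3(BJ)/def2-SVP this step's reaction energy goes from 27.5 kcal/mol to 33.0 kcal/mol, a shift of +5.5 kcal/mol.

For this class (167 counted steps), the median shift is +5.4 kcal/mol, with eight of ten between +3.8 kcal/mol and +6.6 kcal/mol; among those counted, this step lies inside that span.

On a further step of the class, add 5.4 kcal/mol to the value at B3LYP/def2-SVP, and the result estimates its reaction energy at B3LYP-D3(BJ)/def2-SVP, with a margin of 1.6 kcal/mol, that span's farthest reach from its median; the margin is on the shift between the two levels alone, not on how accurate either level is.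

Worked on this step, 27.5 kcal/mol plus 5.4 kcal/mol makes 32.9 kcal/mol, where B3LYP-D3(BJ)/def2-SVP gives 33.0 kcal/mol, 0.1 kcal/mol away, inside the margin.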